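`F[CH2:4][C:7][Cl:9]`

Bonds to settle: H4-C7 has to be made and H4-C4 has to be broken, in `F[CH2:4][C:7][Cl:9]>>F/[CH:4]=[CH:7]\[Cl:9]`. As drawn, from left to right, this step is a 1,2-shift of hydrogen in a singlet carbene.

Notes for later. The left side is one neutral molecule with a two-carbon chain. There is no partner and no added reagent, and no atom in either structure carries a formal charge. The carbene carbon is C7. As drawn it has just two bonds, one to C4 and one to Cl9, and it carries no hydrogen. C4 is a saturated carbon with four single bonds: to the fluorine, to H4, to a second hydrogen that has no label, and to C7. Each carbon therefore bears one halogen, fluorine on C4 and chlorine on C7.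

Count the atoms in the change. H4 is the one atom that swaps carbons: C4 is the carbon it starts on, C7 the carbon it ends on. The unnamed hydrogen stays on C4, and the fluorine stays there too. Cl9 is on C7 on both sides of the arrow. The heavy-atom chain of fluorine, C4, C7 and Cl9 is connected in the same order in both structures, so no skeleton bond forms or breaks. The list of drawn changes is short: one bond forms, one bond breaks, and one carbon-carbon bond changes its drawn order.

The product is a chlorofluoroalkene. New in it is the H4-C7 bond, and C4-C7 rises to a double bond. C4 now bears the fluorine and one hydrogen, C7 bears Cl9 and the former H4, and the drawing puts fluorine and chlorine cis across that double bond.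

In this class one molecule passes through the saddle point; level, geometries and harmonic frequencies: B3LYP-D3(BJ)/def2-SVP; an ideal gas, 298.15 K, 1 atm; barriers count from the reactant at its lowest located minimum. The Gibbs free energy of activation is the electronic barrier plus the changes in zero-point energy and thermal enthalpy, plus the entropy term, which is minus the temperature times the change in entropy. In electronic energy 8.7 kcal/mol, in free energy 7.1 kcal/mol: this reaction's correction comes to -1.6 kcal/mol. Over 117 counted reactions of the class: a median of -1.6 kcal/mol, -2.6 kcal/mol to -0.8 kcal/mol for four in five; here it lies inside that range. Taking 1.6 kcal/mol off the electronic barrier of each of these reactions gave the one in free energy to within 1.0 kcal/mol in at least four cases in five: the margin to keep. 8.7 kcal/mol less 1.6 kcal/mol leaves 7.1 kcal/mol; computed: 7.1 kcal/mol; the gap, 0.0 kcal/mol, lies inside the margin.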